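Question: for the rearrangement `C/N=[C:1](\C)[N:8](N)[C:5](C)=[CH2:7]>>C/N=[C:1](\C)[CH2:7]/[C:5](C)=[N:8]/N`, state which bonds change, describe the transition state, and give the barrier in both directions.

Two bonds carry the step: C7-C1 forms and C1-N8 breaks. In the reactant `C/N=[C:1](\C)[N:8](N)[C:5](C)=[CH2:7]`, N8 holds three groups: an amino group, the amidine carbon C1, and the alkene carbon C5. C1 bears a methyl group and is doubly bonded to a nitrogen that carries a methyl group of its own. C5 bears a methyl group and is doubly bonded to the terminal methylene carbon C7. In the product `C/N=[C:1](\C)[CH2:7]/[C:5](C)=[N:8]/N`, C1 is attached to C7, and N8 keeps only C5 and the amino group. Between the two drawings C5-N8 rises to a double bond and C7-C5 drops to a single bond. The whole amidine carbon is thus handed from one terminus of the three-atom unit N8, C5, C7 to the other, and C1, N8, C5 and C7 make up a ring of four atoms at the transition state.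

Three questions are open. How long are the two bonds to C1 at the saddle point? Which of them has changed by the greater share? How high is the barrier?

On geometry, the calculation gives lengths of 1.81 Å for C7-C1 and 1.60 Å for C1-N8 at the transition state.

For the second question a definition is needed: by bond order is meant the Wiberg bond order in the IAO basis, by charge the IAO charge, at B3LYP-D3(BJ)/def2-SVP on the data set's geometries. The calculation gives a C7-C1 bond order of 0.65 at the transition state and a C1-N8 bond order of 0.72. As shares of the change: C7-C1 has made 66% of its change in bond order, and C1-N8 has made 34% of its change in bond order. The comparison is this: at the transition state, C7-C1 is further along than C1-N8. What of the two bonds inside the three-atom unit? The calculation gives a C5-N8 bond order of 1.61 at the transition state and a C7-C5 bond order of 1.12. Does the saddle point look like either side? On that, on average the two forming and breaking bonds stand at 50% of their change in bond order, and the saddle point is central.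

How is charge spread over the atoms that exchange partners? The calculation gives C1 with a charge of 0.25 e at the transition state, N8 with a charge of 0.01 e and C7 with a charge of -0.39 e.

Now the energies, with the convention stated once: what follows is electronic energy at B3LYP-D3/TZVP in the gas phase wherever nothing else is named, with each barrier counted from the reactant as the data set optimised it on its own. The RGD1 data set reports no path followed from this saddle point at a DFT level; it assigned the saddle point to this reaction with a trained classifier; the energies, at B3LYP-D3/TZVP, are the set's own, and the bond orders and charges are ours, at B3LYP-D3(BJ)/def2-SVP on the set's geometries. For the forward direction the calculation gives a barrier of 54.2 kcal/mol in electronic energy at B3LYP-D3/TZVP in the gas phase (above the reactant as the data set optimised it on its own). Comparing the two sides, the calculation gives a reaction energy in electronic energy at B3LYP-D3/TZVP in the gas phase (between the molecules of the two sides, each as the data set optimised it on its own) that comes to -7.5 kcal/mol. For the way back the calculation gives a reverse barrier of 61.7 kcal/mol in electronic energy at B3LYP-D3/TZVP in the gas phase (above the product as the data set optimised it on its own).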